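The problem as it is set: two aldehydes combine to one formate ester, `C[CH:6]=[O:3].C[CH:4](C)[CH:7]=O>>C[C@H:6]([O:3][CH:7]=O)[CH:4](C)C`. How high is the barrier, and where does the transition state lie between the two sides? The convention for the answer comes next. The RGD1 data set reports no path followed from this saddle point at a DFT level; it assigned the saddle point to this reaction with a trained classifier. The saddle point and the energies are the set's: electronic energies at B3LYP-D3/TZVP in the gas phase, each side as the set optimised it, each molecule on its own. Ours, at B3LYP-D3(BJ)/def2-SVP on the set's geometries, are the bond orders (Wiberg, IAO basis) and the IAO charges.

I read the structures. In the reactants C4 carries two methyl groups and the formyl carbon C7. C6 and O3 are the carbonyl group of the other aldehyde. In the product C4 is bonded to C6, and O3 is bonded to C7. I write down the changes. C4-C6 forms. C7-O3 forms. C4-C7 breaks. C6-O3 drops to a single bond. The reacting atoms form a ring of four atoms at the transition state. No hydrogen changes place, and the carbonyl oxygen on C7 stays where it is.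

What would one expect from the structures alone? The forecaster reasoned that C4 would have to be partly bonded to both C7 and C6 in a tight ring with poor overlap. It reasoned that O3 would have to attack a carbonyl carbon that nothing has activated. The forecaster thought that the two methyl groups on C4 should help somewhat. It therefore expected a barrier above usual pericyclic values but below homolytic cleavage of the bond to the formyl group. For the geometry, the forecaster expected C4-C7 to be clearly stretched, and it expected C7-O3 to be not quite as far along.

Now the height. For this step the computed result is a barrier of 69.5 kcal/mol above the separate reactants. On the height: the blind forecast of 48.0 kcal/mol for the barrier lies 21.5 kcal/mol under the calculated value. The two sides differ by a reaction energy of -23.1 kcal/mol. The way back has a 92.6 kcal/mol reverse barrier above the product.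

Next the ring itself. The optimised saddle point has 2.29 Å for C4-C6 and 1.73 Å for C7-O3 and 2.07 Å for C4-C7 at the transition state. The forecast of 1.95 Å for C7-O3 is 0.22 Å longer than the calculated value. For the breaking bond, the forecast of 2.15 Å for C4-C7 is 0.08 Å longer than the calculated value and counts as a hit.

How far have the bonds come? In bond orders, the three forming and breaking bonds have made 45% of their change in bond order on average. I commit on the position: the saddle point is central.

Answer: a barrier of 69.5 kcal/mol above the separate reactants at B3LYP-D3/TZVP; a central transition state.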